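`C[N+:1]([C-:8](c1ccc(Br)cc1)[CH:7]=[CH2:9])=[CH2:6]>>C[N:1]1[C:8](c2ccc(Br)cc2)=[CH:7][CH2:9][CH2:6]1`

`C[N+:1]([C-:8](c1ccccc1F)[CH:7]=[CH2:9])=[CH2:6]>>C[N:1]1[C:8](c2ccccc2F)=[CH:7][CH2:9][CH2:6]1`

Taken from left to right as drawn, the one reaction is a 1,5-electrocyclisation of a C-vinyl azomethine ylide and so is the other.

One group differs between the two: the 4-bromophenyl member has a 4-bromophenyl group on C8, and the 2-fluorophenyl member has a 2-fluorophenyl group there. Each left-hand side is an open chain. N1 has a formal plus charge and a double bond to the methylene carbon C6, C8 has a formal minus charge and is bonded to N1, and the vinyl carbons C7 and C9 are attached to C8 through C7. Each right-hand side is a neutral five-membered ring with one nitrogen. Its ring atoms, in order from N1, are C6, C9, C7 and C8. In both members the right-hand side has one connection that the left-hand side lacks: C6-C9 forms and closes the ring. No connection between two atoms is gone. N1-C6 drops to a single bond, C7-C9 drops to a single bond, and C8-C7 rises to a double bond. On both sides the changed group is bonded directly to C8, so it sits on an atom whose bonds change, and that atom is two bonds from C6 and two bonds from C9. The bromine stands para to the aryl carbon bonded to C8; the fluorine stands ortho to it.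

The same structures, optimised at B3LYP-D3(BJ)/def2-SVP, are used for both kinds of energy, and the harmonic frequencies come from that level; both reaction energies are defined alike: the difference between the reactant and the product, each at its lowest located minimum, with the left-hand side subtracted; which member has the lower, that is the more negative, reaction energy is said only for differences above 1.0 kcal/mol; the reaction energies compared come from the single level B3LYP-D3(BJ)/def2-SVP, for the gas phase; in the free energies the temperature is 298.15 K and each molecule is an ideal gas at 1 atm.

The reaction energies in electronic energy are -38.4 kcal/mol (the 4-bromophenyl member) and -36.6 kcal/mol (the 2-fluorophenyl member); the two differ by 1.8 kcal/mol, with the 4-bromophenyl member the lower.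

Taken in free energy, the reaction energy is -35.7 kcal/mol in the 4-bromophenyl member's case and -34.1 kcal/mol in the 2-fluorophenyl member's: a difference of 1.6 kcal/mol, and the 4-bromophenyl member lies lower.

The 2-fluorophenyl member's reaction energy less the 4-bromophenyl member's equals the energy of an exchange on paper, in which the 2-fluorophenyl member's reaction runs forwards and the 4-bromophenyl member's backwards.

The step from electronic energy to free energy changes the reaction energy of the 4-bromophenyl member by +2.7 kcal/mol and that of the 2-fluorophenyl member by +2.5 kcal/mol; that takes the difference from +1.8 kcal/mol to +1.6 kcal/mol: a change of 0.2 kcal/mol.

In this class, where 122 pairs of 78 reactions are counted, one reaction energy shifts by 2.7 kcal/mol and a pair's difference by 0.3 kcal/mol (median sizes); in eight pairs out of ten the difference changes by 0.9 kcal/mol at most; a lower member can be named in electronic energy in 107 pairs: in free energy the same member is lower in 100, the other in none, and the call is too close in 7; this pair was itself counted.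

For one more pair from the class, the difference in electronic energy is kept as the estimate in free energy, with 0.9 kcal/mol either way covering eight cases out of ten; of the 107 ranked pairs the ranking survives in 100; for a single reaction energy the median shift is 2.7 kcal/mol, two times the difference's 0.3 kcal/mol or more; the 0.9 kcal/mol reflects how the differences scatter, not how accurate the harmonic treatment is.

This pair: a change of 0.2 kcal/mol in the difference, within the 0.9 kcal/mol that covers eight pairs in ten; in electronic energy as in free energy, the lower reaction energy belongs to the 4-bromophenyl member.

How often such an estimate holds was counted on some computed cases of the class; for further cases it may hold less often.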